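Question: how high is the barrier for closing `CC(=O)C(O)=C(C)C` to the four-membered ring `CC1=C(O)C(C)(C)O1`, how long is the forming bond at the transition state, and where along the path does that transition state lie?

The forecaster could see the two structures, the list of changing bonds, and the level and medium; it could see nothing that the calculation produced. With labels the step is `C[C:6](=[O:7])[C:9](O)=[C:2](C)C>>C[C:6]1=[C:9](O)[C:2](C)(C)[O:7]1`. The chain O7, C6, C9, C2 carries a carbonyl group at one end and a carbon-carbon double bond at the other. C2 bears two methyl groups, C9 a hydroxyl group, C6 one methyl group. C2-O7 forms, and this closes a ring of four atoms. C2-C9 drops to a single bond, C9-C6 rises to a double bond, and C6-O7 drops to a single bond. Nothing is broken outright.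

The forecaster reasoned that the closure would run against the energy gradient, since a conjugated ketone would be given up for a small ring with an enol ether. It argued that the barrier should exceed the reaction energy, and it assumed that only a limited intrinsic cost of the ring closure would come on top. The forecaster thought that the two methyl groups on C2 and the hydroxyl group on C9 would help somewhat. From the expected energy cost the forecaster inferred that the transition state would look like the product, with the ring largely made. It expected the distance between C2 and O7 to be longer than a finished bond yet shorter than a nonbonded contact.

Now to the geometry that the calculation gives. The reacting atoms form a ring of four atoms at the saddle point, and the path has a single stage. The calculation gives a C2-O7 distance of 2.05 Å at the transition state, to be set beside a C2-O7 distance of 1.48 Å at the product end of the path. For the electronic description, the bond orders are of Wiberg's kind, in the IAO basis and the charges are IAO charges, at B3LYP-D3(BJ)/def2-SVP. The saddle point shows C2-O7 with a bond order of 0.45 at the transition state, and C2-O7 has covered 47% of the way to its product bond order. The other three bonds of the ring appear as C2-C9 with a bond order of 1.15, C9-C6 with a bond order of 1.45 and C6-O7 with a bond order of 1.32. On the carbon end the calculation finds a charge of 0.00 e on C2 at the reactant end of the path and then a charge of 0.23 e on C2 at the transition state. On the oxygen end it finds a charge of -0.41 e on O7 at the reactant end of the path and then a charge of -0.48 e on O7 at the transition state.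

The energies need a convention: energies are given in electronic energy at ωB97M-V/def2-TZVP//B3LYP-D3(BJ)/def2-SVP in the gas phase, unless something else is named, and a barrier is counted from the minimum at the reactant end of the path. For the whole step the calculation gives a reaction energy of 23.7 kcal/mol in electronic energy between the minima at the two ends of the path at ωB97M-V/def2-TZVP//B3LYP-D3(BJ)/def2-SVP in the gas phase. As for the height of the saddle point, on this one geometry the barrier in electronic energy above the minimum at the reactant end of the path in the gas phase comes to 54.2 kcal/mol at B3LYP-D3(BJ)/def2-SVP, 55.8 kcal/mol at M06-2X/def2-TZVP and 52.6 kcal/mol at ωB97M-V/def2-TZVP.

The verdicts go guess by guess. On the forming bond, the blind forecast of 1.95 Å for C2-O7 at the transition state came out 0.10 Å too short, which counts as a hit. On the place of the saddle point along the path, the blind forecast that the transition state would be late does not hold: this is a central transition state. On the height, the blind forecast of 45.0 kcal/mol for the barrier in electronic energy above the minimum at the reactant end of the path at ωB97M-V/def2-TZVP//B3LYP-D3(BJ)/def2-SVP in the gas phase came out 7.6 kcal/mol too low.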